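Bonds to keep track of in `C=CC[N+:6](=[CH2:3])[O-:2].O=C(C(F)(F)F)[CH:8]=[CH2:1]>>C=CC[N:6]1[CH2:3][CH2:1][C@H:8](C(=O)C(F)(F)F)[O:2]1`: C3-C1 forms, O2-C8 forms, C3-N6 drops to a single bond and C1-C8 drops to a single bond. The step drawn here, read from left to right, is a 1,3-dipolar cycloaddition of a nitrone to an alkene. The nitrone is `C=CC[N+:6](=[CH2:3])[O-:2]`. Its three-atom unit runs C3, N6, O2: C3 is a methylene end with two hydrogens, double-bonded to N6; N6 carries the formal positive charge; and O2, bonded to N6 alone, carries the formal negative charge. The third substituent on N6 is an allyl group, attached through its saturated methylene carbon. The terminal double bond of that group takes no part in the step as drawn and stands unchanged in the product. The alkene is `[CH2:1]=[CH:8]C(=O)C(F)(F)F`, a trifluoromethyl vinyl ketone. C1 is its terminal methylene carbon, with two hydrogens. C8 is the inner alkene carbon, with one hydrogen and the carbonyl carbon of the ketone, and that carbonyl carbon in turn bears the trifluoromethyl group. The pairing can be read from the drawing: the methylene end of the nitrone meets the methylene end of the alkene, and the oxygen of the nitrone meets the carbon that carries the ketone. The saddle point has the reacting atoms in a ring of five atoms, and its shape is exo, with the carbonyl group of the ketone s-cis to the reacting C1-C8 double bond. New in the product `C=CC[N:6]1[CH2:3][CH2:1][C@H:8](C(=O)C(F)(F)F)[O:2]1` is a saturated five-membered ring of N6, C3, C1, C8 and O2, with the formal charges gone and C8 a stereocentre bearing O2, the ketone and one hydrogen. Electronic energies in the gas phase, barriers from the complex of the two partners; both levels on geometries from B3LYP-D3(BJ)/def2-SVP. The two molecules first bind to a complex that lies 6.3 kcal/mol below them at B3LYP/def2-SVP; from the separated molecules the saddle point stands at 4.7 kcal/mol: the barriers here count from the complex, where the climb starts. The depth of the complex is no sharp number here: in a double-zeta basis close partners borrow each other's basis functions, and that lowers both the complex and the transition state by a few kcal/mol against the separated molecules. 11.0 kcal/mol at B3LYP/def2-SVP, 10.1 kcal/mol at B3LYP-D3(BJ)/def2-SVP: this step's barrier moves by -0.9 kcal/mol between the two. Eight of ten of the 386 steps of its class computed alike show a move between -3.4 kcal/mol and -1.1 kcal/mol, with a median of -2.1 kcal/mol: this step lies over the upper end of that span. In eight of ten or more of these steps the class's median, added to the barrier at B3LYP/def2-SVP, gave the barrier at B3LYP-D3(BJ)/def2-SVP to within 1.3 kcal/mol: on a next step of the class computed alike allow for that much. For this step too the sum came within the allowance: 8.9 kcal/mol, 1.2 kcal/mol from its barrier at B3LYP-D3(BJ)/def2-SVP; the allowance is the longer of the span's two sides, so a step beyond the span's nearer end can still lie within the allowance; with nothing added the two barriers lie 0.9 kcal/mol apart; this step is one of the 386 steps counted.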